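`C[C:4](=[CH2:9])[C:8](F)=[CH2:1].Clc1ccccc1[CH:2]=[O:3]`

C1-C2 and C9-O3 are the two bonds to make in the step `C[C:4](=[CH2:9])[C:8](F)=[CH2:1].Clc1ccccc1[CH:2]=[O:3]>>C[C:4]1=[C:8](F)[CH2:1][C@@H:2](c2ccccc2Cl)[O:3][CH2:9]1`. C1-C2 forms between the methylene end C1 of the diene and the carbonyl carbon C2. C9-O3 forms between the other methylene end, C9, and the carbonyl oxygen. No bond is drawn as breaking outright, yet the drawing demands a shift of the double bonds: C2-O3 drops to a single bond, C1-C8 drops to a single bond and C4-C9 drops to a single bond, and C8-C4 rises to a double bond. C8 carries the fluorine, C4 the methyl group and C2 the chlorinated benzene ring. The new ring holds six atoms: C1, C2, O3, C9, C4 and C8.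

As drawn, from left to right, this step is a hetero-Diels-Alder reaction of a diene with a heterodienophile.

What is actually known at this point? Only the ends of the step. How high is the saddle point between them? And is that height a single number, or does it hang on how it was obtained? Any answer needs its terms stated first: unless the sentence names something else, read every energy as electronic energy at ωB97M-V/def2-TZVP on geometries from B3LYP-D3(BJ)/def2-SVP in the gas phase and every barrier as measured from the separated molecules. For the endo saddle point, the calculation arrives at a 22.1 kcal/mol barrier at ωB97M-V/def2-TZVP//B3LYP-D3(BJ)/def2-SVP in the gas phase, in electronic energy, above the separated molecules.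

Is that figure tied to its level of theory? The geometries can stay as they are while the energy is evaluated anew. On the geometries optimised at B3LYP-D3(BJ)/def2-SVP, the saddle point's and those of the minima on both sides, the barrier in electronic energy above the separated molecules in the gas phase comes to 16.4 kcal/mol at B3LYP-D3(BJ)/def2-SVP, 20.9 kcal/mol at M06-2X/6-311+G(d,p), 19.0 kcal/mol at M06-2X/6-31G(d), 14.0 kcal/mol at PBE0-D3(BJ)/def2-SVP and 22.1 kcal/mol at ωB97M-V/def2-TZVP.

The next thing to pin down is each shift against the level that supplied the geometries. Going from B3LYP-D3(BJ)/def2-SVP to M06-2X/6-311+G(d,p)//B3LYP-D3(BJ)/def2-SVP, in electronic energy in the gas phase, raises the barrier, counted from the separated molecules, by 4.5 kcal/mol. With the same functional on the second basis set, going from B3LYP-D3(BJ)/def2-SVP to M06-2X/6-31G(d)//B3LYP-D3(BJ)/def2-SVP, in electronic energy in the gas phase, raises the barrier, counted from the separated molecules, by 2.6 kcal/mol. The remaining comparison is this: going from B3LYP-D3(BJ)/def2-SVP to PBE0-D3(BJ)/def2-SVP//B3LYP-D3(BJ)/def2-SVP, in electronic energy in the gas phase, lowers the barrier, counted from the separated molecules, by 2.4 kcal/mol.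

One assumption is still untested: what do surrounding continuum models do to the number? Four comparisons address that, two for each solvent. Going from the gas phase to a conductor-like polarizable continuum model of acetonitrile at B3LYP-D3(BJ)/def2-SVP, in electronic energy, moves the barrier, counted from the separated molecules, by 0.9 kcal/mol: the two values count as about the same. With the second model of that solvent, going from the gas phase to the SMD (solvation model based on density) continuum model of acetonitrile at B3LYP-D3(BJ)/def2-SVP, in electronic energy, moves the barrier, counted from the separated molecules, by 0.5 kcal/mol: the two values count as about the same. Turning to the other solvent, going from the gas phase to a conductor-like polarizable continuum model of toluene at B3LYP-D3(BJ)/def2-SVP, in electronic energy, moves the barrier, counted from the separated molecules, by 0.5 kcal/mol: the two values count as about the same. Its second model completes the set: going from the gas phase to the SMD (solvation model based on density) continuum model of toluene at B3LYP-D3(BJ)/def2-SVP, in electronic energy, moves the barrier, counted from the separated molecules, by 0.8 kcal/mol: the two values count as about the same.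

Where does the step lead, once the ring stands?

The path shows a -17.8 kcal/mol reaction energy at ωB97M-V/def2-TZVP//B3LYP-D3(BJ)/def2-SVP in the gas phase, in electronic energy, between the minima at the two ends of the path.

The calculation gives a -14.6 kcal/mol reaction energy at B3LYP-D3(BJ)/def2-SVP in the gas phase, in electronic energy, between the minima at the two ends of the path.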